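`C[CH:9]([O:8][C:4](=O)O)[NH2:5]`

Bonds to sort out here are C4-N5, C4-O8, C9-N5 and C9-O8, all in `C[CH:9]([O:8][C:4](=O)O)[NH2:5]>>C[CH:9]=[O:8].O=[C:4](O)[NH2:5]`. A class here gathers steps in which the same bonds change; in this step a carbon-nitrogen bond forms, a carbon-nitrogen bond breaks, a carbon-oxygen bond breaks and a carbon-oxygen single bond becomes a double bond; its fellow members are steps that start from one molecule, from two public data sets, recomputed here. In the steps of one class the same bonds change and the same ones share an atom; the members have at most 10 non-hydrogen atoms.

The reactant `C[CH:9]([NH2:5])[O:8][C:4](=O)O` is a single open-chain molecule, and every atom in the drawing is neutral. C9 carries a methyl group, one hydrogen, the amino nitrogen N5 and the oxygen O8. O8 is the single-bonded bridge from C9 to C4. C4 is a carbonyl carbon: besides O8 it carries a doubly bonded oxygen and a hydroxyl group. N5 carries two hydrogens and is bonded to C9. The chain between N5 and C4 runs through C9 and O8. In this one step C4-N5 forms, C4-O8 breaks, C9-N5 breaks and C9-O8 rises to a double bond. At the saddle point C4, N5, C9 and O8 form a ring of four atoms. Two molecules come out: acetaldehyde `C[CH:9]=[O:8]`, in which C9 bears O8 as its carbonyl oxygen, and carbamic acid `[NH2:5][C:4](=O)O`, in which C4 now bears N5 in the place of O8.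

Counted from the minimum at the reactant end of the path: electronic energies, gas phase, geometries from B3LYP-D3(BJ)/def2-SVP throughout. The barrier of this step: 45.4 kcal/mol at B3LYP/def2-SVP; 44.6 kcal/mol at B3LYP-D3(BJ)/def2-SVP; the move, -0.8 kcal/mol. The class's own record, 128 steps computed alike: a median move of -0.9 kcal/mol, eight of ten from -2.0 kcal/mol to -0.4 kcal/mol: this step lies inside that span. Here the allowance outweighs the class's median move, -0.9 kcal/mol; for a next step of this class computed alike, add the class's median to its barrier at B3LYP/def2-SVP and allow 1.1 kcal/mol either way for the barrier at B3LYP-D3(BJ)/def2-SVP: of the steps counted, eight of ten or more bear that out. On this step itself the barrier at B3LYP/def2-SVP lies 0.8 kcal/mol from the one at B3LYP-D3(BJ)/def2-SVP; the median added brings it to 44.5 kcal/mol, 0.1 kcal/mol away: within the allowance. This step belongs to the 128 steps counted.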